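The forecaster could see the structures, the bonds that change, the level and the medium. It could see no number of the calculation. I do the same and look at the drawing.

I write the step as drawn: `c1(Nc2ccc(F)c(Cl)c2)c2c(C)nn(-c3ccc(cc3)F)c2[n:2]cn1.c1c(ccc(F)c1)[CH2:5][Br:3]>>c1cc(F)ccc1[CH2:5][n+:2]1c2n(-c3ccc(F)cc3)nc(C)c2c(nc1)Nc1cc(c(cc1)F)Cl.[Br-:3]`.

The drawing shows a displacement of halide from an alkyl halide by a pyridine-type nitrogen.

I read the left side. N2 is a neutral ring nitrogen. C5 is the methylene carbon of the fluorobenzyl bromide, and it bears Br3. I read the right side. N2 carries a positive formal charge, and Br3 stands alone as bromide. Two bonds change. N2-C5 forms. C5-Br3 breaks.

Now the forecaster's reasoning. The forecaster reasoned that two neutral molecules had to become a cation and an anion. It reasoned that the transition state would build up strong charge separation with nothing to stabilise it. It expected that to raise the barrier. The forecaster expected the benzylic carbon to be a good electrophile. It expected bromide to be a good leaving group. The forecaster thought the large fused heterocycle should spread the positive charge. It expected the amino group to push electron density toward N2. Against that, the forecaster judged a pyrimidine nitrogen to be a weaker nucleophile than a pyridine nitrogen. It expected the fluorophenyl group near N2 to have to twist away. The forecaster concluded that these features should balance at one barrier figure. It expected considerable stretching of the carbon-bromine bond at the saddle point. The forecaster expected the forming N2-C5 bond to stay longer than a finished bond, since benzylic transition states tend to be loose.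

Now I need an energy.

Behind both geometries and energies stands OrbMol v2 (a neural network potential).

The zero is the separate molecules, in gas-phase electronic energy, unless said otherwise.

I commit to the height of the step: the calculation yields a 28.5 kcal/mol barrier. The blind guess of 21.0 kcal/mol for the barrier lay 7.5 kcal/mol too low. A single starting conformer underlies the barrier.

Next comes the shape of the saddle point. The three reacting atoms show an angle N2-C5-Br3 of 167° in the transition structure.

GFN2-xTB yielded charges and Wiberg bond orders. I write down N2-C5 with a bond order of 0.47 at the saddle point and C5-Br3 with a bond order of 0.34.

Then the distances, one bond at a time. For the new bond I take N2-C5 measuring 1.47 Å in the path's last minimum. Beside it I set N2-C5 measuring 1.86 Å in the transition state. The guess of 2.08 Å for N2-C5 lay 0.22 Å too long.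

Now the bond to bromine. The optimised structure shows C5-Br3 at 1.96 Å at the reactant end. Against that stands C5-Br3 measuring 2.68 Å in the transition structure. The forecast of 2.50 Å for C5-Br3 was 0.18 Å too short. The potential approximates ωB97M-V in def2-TZVPD.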